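The bonds that have to be made and broken are read off the labelled reaction `CC(=O)[N-:3][N+:8](C)=[CH2:7].CO[C:1]#[CH:6]>>CO[C:1]1=[CH:6][CH2:7][N:8](C)[N:3]1C(C)=O`. The step drawn here, read from left to right, is a 1,3-dipolar cycloaddition of an azomethine imine to an alkyne. The azomethine imine `CC(=O)[N-:3][N+:8](C)=[CH2:7]` brings a chain of three atoms: C7, N8 and N3. C7 is a methylene end, joined to N8 by a double bond. N8 carries the formal positive charge and a methyl group, and a single bond links it to N3. N3 carries the formal negative charge and an acetyl group, attached through the carbonyl carbon. The alkyne `CO[C:1]#[CH:6]` supplies the other two reacting atoms. C1 carries a methoxy group, attached through its oxygen, while C6 is the terminal carbon and bears one hydrogen. The two alkyne carbons are therefore different, and the reaction as drawn pairs them with the ends of the chain in one particular way: the methylene carbon C7 meets the hydrogen-bearing C6, and N3 meets the methoxy-bearing C1. Two bonds form, C7-C6 and N3-C1. No bond breaks outright. C7-N8 drops to a single bond, and C6-C1 drops from a triple to a double bond. The acetyl, methoxy and methyl groups keep all their own bonds as drawn. The product `CO[C:1]1=[CH:6][CH2:7][N:8](C)[N:3]1C(C)=O` is a neutral five-membered ring of C1, C6, C7, N8 and N3, and both formal charges are gone. Its one ring double bond lies between C1 and C6, C1 now bears the methoxy group and N3, and C7 is a ring methylene carbon. B3LYP-D3(BJ)/def2-SVP, gas phase, for energies, geometries and harmonic frequencies alike; in this class two molecules meet at the saddle point, and both barriers count from the separated molecules. Vibrations keep half a quantum each even at absolute zero: the zero-point energy; its change on the way to the saddle point goes into the barrier. In electronic energy 5.3 kcal/mol, with zero-point energy 6.3 kcal/mol: this reaction's correction comes to +1.0 kcal/mol. In the 54 reactions counted for this class the median correction is +1.0 kcal/mol, four in five from +0.7 kcal/mol to +1.2 kcal/mol. Among these reactions a correction of +1.0 kcal/mol brought the electronic barrier to the one with zero-point energy, within a margin of 0.3 kcal/mol, in at least four cases in five. 5.3 kcal/mol plus 1.0 kcal/mol makes 6.3 kcal/mol; computed: 6.3 kcal/mol; the gap, 0.0 kcal/mol, lies inside the margin.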